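The ketone `C[C:6]1=[C:7](C)[CH2:4][C:9](=[O:2])[CH2:3]1` is a five-membered ring. Its carbonyl carbon C9 stands between two methylene carbons, C3 and C4, and these are bonded to the alkene carbons C6 and C7, each of which bears a methyl group. The reaction as drawn is `C[C:6]1=[C:7](C)[CH2:4][C:9](=[O:2])[CH2:3]1>>C[C:6]([C:7](C)=[CH2:4])=[CH2:3].[C-:9]#[O+:2]`. As drawn, from left to right, this step is a cheletropic loss of carbon monoxide from a cyclic ketone to a diene. Two bonds break, C4-C9 and C3-C9. C4-C7 and C6-C3 rise to double bonds, and C7-C6 drops to a single bond.

The forecaster reasoned that stretching two carbon-carbon sigma bonds at once would set the barrier, before the conjugation of the diene and the strong carbon-oxygen triple bond could pay back. The forecaster assumed that nothing in the ring would push it apart. The methyl groups on C6 and C7 should change the barrier only marginally, since they would stand off the breaking bonds. For the reaction energy the forecaster judged that the two lost sigma bonds would be roughly balanced by the new pi bond and the extra bond order in carbon monoxide. It reasoned that the substituted diene would be somewhat stabilised, and it concluded that the step would be slightly uphill.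

The first question is how high the saddle point stands, and that needs a convention. Barriers are counted from the reactant at its lowest located minimum; unless something else is named they are given in electronic energy, in the gas phase, at ωB97M-V/def2-TZVP//B3LYP-D3(BJ)/def2-SVP. The calculation arrives at a barrier in electronic energy above the reactant at its lowest located minimum at ωB97M-V/def2-TZVP//B3LYP-D3(BJ)/def2-SVP in the gas phase that comes to 58.5 kcal/mol. The blind forecast of 52.0 kcal/mol for the barrier in electronic energy above the reactant at its lowest located minimum at ωB97M-V/def2-TZVP//B3LYP-D3(BJ)/def2-SVP in the gas phase came out 6.5 kcal/mol too low.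

One and the same saddle point carries further numbers, one for each kind of energy. The first of them is a barrier in electronic energy with zero-point energy above the reactant at its lowest located minimum at ωB97M-V/def2-TZVP//B3LYP-D3(BJ)/def2-SVP in the gas phase that comes to 56.2 kcal/mol. The series then goes on with a further kind. The enthalpy of activation is the heat taken up at constant pressure in going from the reactant to the saddle point. The figure for this quantity is a barrier in enthalpy above the reactant at its lowest located minimum at ωB97M-V/def2-TZVP//B3LYP-D3(BJ)/def2-SVP in the gas phase that comes to 56.5 kcal/mol. Next comes a barrier in free energy (harmonic, 1 atm) above the reactant at its lowest located minimum at ωB97M-V/def2-TZVP//B3LYP-D3(BJ)/def2-SVP in the gas phase that comes to 55.5 kcal/mol. The treatment of the low modes is the following choice, and it gives a barrier in free energy (low modes after Grimme, 1 atm) above the reactant at its lowest located minimum at ωB97M-V/def2-TZVP//B3LYP-D3(BJ)/def2-SVP in the gas phase that comes to 55.5 kcal/mol. The standard state is the final choice, with a barrier in free energy (harmonic, 1 M) above the reactant at its lowest located minimum at ωB97M-V/def2-TZVP//B3LYP-D3(BJ)/def2-SVP in the gas phase that comes to 55.5 kcal/mol and a barrier in free energy (low modes after Grimme, 1 M) above the reactant at its lowest located minimum at ωB97M-V/def2-TZVP//B3LYP-D3(BJ)/def2-SVP in the gas phase that comes to 55.5 kcal/mol.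

The path also has a starting point of its own, the minimum at its reactant end. This second count yields a barrier in electronic energy above the minimum at the reactant end of the path at ωB97M-V/def2-TZVP//B3LYP-D3(BJ)/def2-SVP in the gas phase that comes to 58.5 kcal/mol.

There remains the question of where the step leads. The products lie at a 26.3 kcal/mol reaction energy in electronic energy between the minima at the two ends of the path at ωB97M-V/def2-TZVP//B3LYP-D3(BJ)/def2-SVP in the gas phase. Beside this figure stands a 31.3 kcal/mol reaction energy in electronic energy between the minima at the two ends of the path at B3LYP-D3(BJ)/def2-SVP in the gas phase. The third entry is a 26.0 kcal/mol reaction energy in electronic energy between the separate, relaxed molecules of the two sides at ωB97M-V/def2-TZVP//B3LYP-D3(BJ)/def2-SVP in the gas phase. The blind forecast of 10.0 kcal/mol for the reaction energy in electronic energy between the separate, relaxed molecules of the two sides at ωB97M-V/def2-TZVP//B3LYP-D3(BJ)/def2-SVP in the gas phase came out 16.0 kcal/mol too low.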